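In `CC(=O)/[CH:2]=[S+:5]/[O-:9].CS[CH:1]=[CH2:8]>>CS[C@@H:1]1[O:9][S:5][C@H:2](C(C)=O)[CH2:8]1`, two bonds have to be made, C2-C8 and O9-C1. C2-S5 drops to a single bond, and C8-C1 drops to a single bond. C1 carries the methylthio group, C2 carries the non-reacting carbonyl group, and S5 stays bonded to O9. As drawn, from left to right, this step is a 1,3-dipolar cycloaddition of a sulfine (a thiocarbonyl oxide) to an alkene. This sulfine has two forms, and this step starts from the one with the larger group on carbon across from the oxygen; its barrier and reaction energy count from that form alone. At the transition state the reacting atoms form a ring of five atoms, and the arrangement is endo, with the carbonyl group on C2 s-trans to the reacting C2-S5 double bond.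

How high is the barrier at this saddle point? One saddle point can be quoted as several correct numbers. Which kind of energy does a given number belong to, and from which starting point is it counted?

The level is ωB97M-V/def2-TZVP//B3LYP-D3(BJ)/def2-SVP in the gas phase, the energies are given in electronic energy and a barrier is counted from the separated molecules, unless something else is named. The calculation assigns the step a 9.3 kcal/mol barrier at ωB97M-V/def2-TZVP//B3LYP-D3(BJ)/def2-SVP in the gas phase, in electronic energy, above the separated molecules. Electronic energy is the bare start of a ladder of kinds of energy. The next rung is zero-point energy, for which the calculation has an 11.1 kcal/mol barrier at ωB97M-V/def2-TZVP//B3LYP-D3(BJ)/def2-SVP in the gas phase, in electronic energy with zero-point energy, above the separated molecules. The rung after that is the heat taken up at constant pressure in passing from the starting molecules to the saddle point. The enthalpy climb of this step comes out as a 10.3 kcal/mol barrier at ωB97M-V/def2-TZVP//B3LYP-D3(BJ)/def2-SVP in the gas phase, in enthalpy, above the separated molecules. Free energy comes next, and in its harmonic form the computed value is a 24.5 kcal/mol barrier at ωB97M-V/def2-TZVP//B3LYP-D3(BJ)/def2-SVP in the gas phase, in free energy (harmonic, 1 atm), above the separated molecules. The treatment of the low modes enters with a 25.0 kcal/mol barrier at ωB97M-V/def2-TZVP//B3LYP-D3(BJ)/def2-SVP in the gas phase, in free energy (low modes after Grimme, 1 atm), above the separated molecules. The standard state is the remaining choice on this ladder. For the harmonic treatment the other standard state brings a 22.6 kcal/mol barrier at ωB97M-V/def2-TZVP//B3LYP-D3(BJ)/def2-SVP in the gas phase, in free energy (harmonic, 1 M), above the separated molecules. For the low modes it brings a 23.1 kcal/mol barrier at ωB97M-V/def2-TZVP//B3LYP-D3(BJ)/def2-SVP in the gas phase, in free energy (low modes after Grimme, 1 M), above the separated molecules.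

These figures all stand on the separated molecules as their zero. From the complex that the two partners form, a starting point of its own, the computed climb is a 16.7 kcal/mol barrier at ωB97M-V/def2-TZVP//B3LYP-D3(BJ)/def2-SVP in the gas phase, in electronic energy, above the complex of the two partners. The free-energy counterpart from the complex is a 19.2 kcal/mol barrier at ωB97M-V/def2-TZVP//B3LYP-D3(BJ)/def2-SVP in the gas phase, in free energy (harmonic, 1 M), above the complex of the two partners. How far apart do the two zeros lie? Counted from the complex of the two partners the barrier in electronic energy at B3LYP-D3(BJ)/def2-SVP in the gas phase is 12.4 kcal/mol higher than counted from the separated molecules. One caution: in a basis of this size each partner borrows the other's basis functions once the two are close, which lowers the complex and the transition state by a few kcal/mol against the separated molecules (basis-set superposition).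

Where does the step lead? The product `CS[C@H:1]1[CH2:8][C@@H:2](C(C)=O)[S:5][O:9]1` holds a five-membered ring of C1, O9, S5, C2 and C8. The step shows a -35.0 kcal/mol reaction energy at B3LYP-D3(BJ)/def2-SVP in the gas phase, in electronic energy, between the minima at the two ends of the path. The path closes with a -31.5 kcal/mol reaction energy at ωB97M-V/def2-TZVP//B3LYP-D3(BJ)/def2-SVP in the gas phase, in electronic energy, between the minima at the two ends of the path.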